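What becomes of these two molecules when they meet?

Let us start with the drawing, and read each reacting atom in turn, noting what sits on it: `C/[N+:1]([CH2-:2])=[CH:8]/C.C[C:3](C)=[CH:7]C(F)F>>C[N:1]1[CH2:2][C:3](C)(C)[C@H:7](C(F)F)[C@H:8]1C`.

Take the left molecule. N1 bears a methyl group and a formal positive charge. C2 is a methylene end joined to N1, and it carries the formal negative charge. C8 is double-bonded to N1 and bears a methyl group and one hydrogen. Now the right molecule, the alkene. C3 carries two methyl groups. C7, its partner in the double bond, bears one hydrogen and the difluoromethyl group. The two fluorines sit on the carbon next to C7, not on C7 itself.

The step drawn here, read from left to right, is a 1,3-dipolar cycloaddition of an azomethine ylide to an alkene.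

On the right of the arrow stands a ring of five atoms: N1, C2, C3, C7 and C8. Compare the two sides, and the changes in the drawing can be read off. Two bonds form, C8-C7 and C2-C3. C7-C3 drops to a single bond. C8-N1 drops to a single bond. In the ring, the methyl group on C8 and the difluoromethyl group on C7 stand on neighbouring atoms, C3 keeps its two methyl groups next to C7, and C2 is the ring's methylene, between C3 and N1. The drawn ring carries no formal charges.

Two conventions come in here, to follow the path.

Unless something else is named, barriers are counted from the complex of the two partners and given in electronic energy, in the gas phase, at B3LYP-D3(BJ)/def2-SVP. The bond orders are of Wiberg's kind, in the IAO basis and the charges are IAO charges.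

Now keep your eye on the pair C8 and C7 and on the pair C2 and C3. 24% of the way along the stretch of the path in which the bonds change, the electronic energy at B3LYP-D3(BJ)/def2-SVP in the gas phase lies 5.6 kcal/mol above the complex of the two partners; C8-C7 measures 2.65 Å (bond order 0.12), C2-C3 measures 2.67 Å (0.14).

Where does the transition state lie? The transition state comes at 38% of the stretch of the path in which the bonds change. The reacting atoms there form a ring of five atoms, and the shape is endo, with the difluoromethyl group as the reference group.

How high is that transition state? The climb comes out as a barrier of 6.7 kcal/mol at B3LYP-D3(BJ)/def2-SVP in the gas phase, in electronic energy, above the complex of the two partners. Beside it stands a barrier of 7.8 kcal/mol at ωB97M-V/def2-TZVP//B3LYP-D3(BJ)/def2-SVP in the gas phase, in electronic energy, above the complex of the two partners.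

How far have the two forming bonds moved at that point? At the transition state the two forming bonds stand, on average, at 24% of their change in bond order; under 40% counts as early and over 60% as late, so it is early; the per cent of the stretch measures something else, the place on the way. Along the path the bonds change in one stage.

Then look again at C8-C7 and C2-C3. 97% of the way along the stretch of the path in which the bonds change, the electronic energy at B3LYP-D3(BJ)/def2-SVP in the gas phase lies 41.4 kcal/mol below the complex of the two partners; C8-C7 measures 1.71 Å (bond order 0.90), C2-C3 measures 1.65 Å (0.93).

The path goes on beyond the point at 97% of that stretch: the energy there is still 17.4 kcal/mol above the minimum at the product end of the path. The step has a -58.8 kcal/mol reaction energy at B3LYP-D3(BJ)/def2-SVP in the gas phase, in electronic energy, between the minima at the two ends of the path.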